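In `C=[CH:1][CH2:3][NH:9]CO` the carbon C3 carries four neighbours: the vinyl carbon C1, the hydrogen H3, a second hydrogen, and the nitrogen N9. C1 is one end of a carbon-carbon double bond. N9 bears a hydrogen and a hydroxymethyl group, which takes no part in the bond changes.

What has to happen is read from `C=[CH:1][CH2:3][NH:9]CO>>[H]/[C-:3]=[NH+:9]/CO.C=[CH2:1]`. C3-C1 breaks, C3-H3 breaks, and C1-H3 forms. The three atoms C1, C3 and H3 make up a ring of three atoms at the transition state. The products are ethylene, `C=C`, and the fragment `[H]/[C-:3]=[NH+:9]/CO`, in which C3 keeps one hydrogen and its link to N9.

How high should the climb be? The forecaster reasoned that the step, run backwards, would be the insertion of a divalent carbon into a vinylic bond to hydrogen. It reasoned that such an insertion should cost little and release a great deal, so that the forward barrier should be the reaction energy plus a small remainder. The forecaster thought that giving up a carbon-carbon single bond for a divalent carbon would be costly, and it reasoned that the nitrogen lone pair would win part of this back.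

Where should the saddle point lie, and what shape should the path have? The forecaster argued that so costly a step should have a transition state close to the products. It expected C3-C1 to stretch and give way while H3 would still sit on C3, and it expected the shift of H3 onto C1 to be finished beyond the saddle. The forecaster pictured two stages around one saddle point.

Two conventions are needed for the walk along the path. For the energies, energies are given in electronic energy at B3LYP-D3(BJ)/def2-SVP in the gas phase, unless something else is named, and a barrier is counted from the minimum at the reactant end of the path. For the bonds, by bond order is meant the Wiberg bond order in the IAO basis, by charge the IAO charge.

What do the three atoms look like on the way up? The thing to look at is the distance from H3 to its two carbon neighbours, set beside the gap between C3 and C1: at 27% of the stretch of the path in which the bonds change the electronic energy at B3LYP-D3(BJ)/def2-SVP in the gas phase is 65.4 kcal/mol above the minimum at the reactant end of the path, with C1-H3 at 1.85 Å (bond order 0.05), C3-H3 at 1.10 Å (0.89), C3-C1 at 2.18 Å (0.69).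

Where is the top of the path? The calculation gives a 76.7 kcal/mol barrier in electronic energy above the minimum at the reactant end of the path at B3LYP-D3(BJ)/def2-SVP in the gas phase. On the same geometries the second level gives an 81.0 kcal/mol barrier in electronic energy above the minimum at the reactant end of the path at ωB97M-V/def2-TZVP//B3LYP-D3(BJ)/def2-SVP in the gas phase. On the height: the blind forecast of 78.0 kcal/mol for the barrier in electronic energy above the minimum at the reactant end of the path at B3LYP-D3(BJ)/def2-SVP in the gas phase came out 1.3 kcal/mol too high, which counts as a hit.

How far along the bond changes does this top lie? According to the calculation, the transition state lies at 43% of the stretch of the path in which the bonds change. On the position: the blind forecast that the transition state would be late does not hold: judged by how far the bond changes have come, the transition state is early.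

What does the ring of three atoms look like just past the top? The hydrogen H3 is again the atom to watch, between C3 and C1: at 51% of the stretch of the path in which the bonds change the electronic energy at B3LYP-D3(BJ)/def2-SVP in the gas phase is 73.6 kcal/mol above the minimum at the reactant end of the path, with C1-H3 at 1.22 Å (bond order 0.55), C3-H3 at 1.35 Å (0.38), C3-C1 at 2.28 Å (0.32).

Does the path fall into separate parts? On the shape: the blind forecast that the path would run in two stages does not hold: the path has a single stage.

Which of the bonds goes ahead of the others? On the sequence: the forecast that C3-C1 would change before C1-H3 along the path has the numbers leaning in its favour: they put C3-C1 ahead, though not by enough on every measure for a firm call.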